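Look at the drawings first: partner A is `C[CH:8]=[N+:9]=[N-:1]`, which bears N1, C8 and N9, and partner B is `COC(=O)[C:3]1=[CH:6]C(=O)C=CC1=O`, which bears C3 and C6. On partner B, C3 carries the ester group and has a ring carbonyl next to it. C6 is its neighbour across the double bond; it carries one hydrogen and has the other ring carbonyl beside it. On partner A, C8 carries a methyl group and one hydrogen and is joined to N9, and N1 stands at the free end of the chain.

The step drawn here, read from left to right, is a 1,3-dipolar cycloaddition of a diazo compound to an alkene. Two bonds have to form, C8-C6 and N1-C3. C6-C3 drops to a single bond. C8-N9 drops to a single bond too. The new ring holds C3, C6, C8, N9 and N1, five atoms, and it is fused to the six-membered ring of partner B.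

Which new bond gets going first, and how hard is the step? The forecaster reasoned that C8 would be the nucleophilic end of the dipole and that its methyl group would make it more so. It reasoned that C6 would be the spot most open to a nucleophile, with negative charge spreading onto the neighbouring carbonyl oxygen and the ester. The forecaster judged that C6 would also be the easier carbon to reach, with only a hydrogen on it and the ester on C3. The forecaster thought the nitrogen end would be the less reactive one. From all this one would expect C8-C6 to be clearly ahead at the transition state and N1-C3 to be hardly begun. The forecaster expected the activated double bond and the methyl group on the dipole to help the barrier, and it thought distortion of the ring would add some cost.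

Now the optimised structure. The transition state has C8-C6 at 2.09 Å and N1-C3 at 2.46 Å at the transition state. For the carbon-carbon contact, the forecast of 2.18 Å for C8-C6 is 0.09 Å longer than the calculated value and counts as a hit. The forecast of 2.75 Å for N1-C3 is 0.29 Å longer than the calculated value.

A second way to gauge the two contacts is the bond order: the charges are IAO charges and the bond orders are of Wiberg's kind, in the IAO basis, at B3LYP-D3(BJ)/def2-SVP. In those terms, the bond order of N1-C3 at the transition state, 0.19, is smaller than that of C8-C6, 0.42. C8-C6 has covered 41% of the way to its product bond order at the transition state, and N1-C3 has covered 19% of the way to its product bond order. The two forming bonds have made 30% of their change in bond order on average, and the transition state is early. The three bonds already present have a bond order of 1.22 for C8-N9 at the transition state, a bond order of 1.39 for C6-C3 and a bond order of 2.37 for N9-N1. Along the path N1-C3 lags behind C8-C6, and along the path the bonds change in one stage. On the sequence, the blind forecast that C8-C6 would be further along than N1-C3 at the transition state holds: at the transition state, C8-C6 is further along than N1-C3.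

Which partner supplies the electrons? Partner A has given up 0.32 e of charge at the transition state, and partner B has taken up 0.32 e of charge at the transition state. Turning to the orbitals, the gap from the HOMO of partner A to the LUMO of partner B at B3LYP-D3(BJ)/def2-SVP, 1.8 eV, is smaller than the gap from the HOMO of partner B to the LUMO of partner A at B3LYP-D3(BJ)/def2-SVP, 6.3 eV.

Then the price of getting there. Unless something else is named, an energy here is an electronic energy at ωB97M-V/def2-TZVP on geometries from B3LYP-D3(BJ)/def2-SVP in the gas phase, and a barrier is counted from the separated molecules. What does it cost to bend each partner into shape? Here the electronic distortion energy of partner B at B3LYP-D3(BJ)/def2-SVP in the gas phase, 8.4 kcal/mol, is smaller than that of partner A, 14.6 kcal/mol. Set against that bending is an electronic interaction energy of -28.8 kcal/mol between the two distorted partners at the transition state at B3LYP-D3(BJ)/def2-SVP in the gas phase.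

How high is the step, then? The calculation gives a barrier of -2.5 kcal/mol in electronic energy above the separated molecules at ωB97M-V/def2-TZVP//B3LYP-D3(BJ)/def2-SVP in the gas phase. Beside that figure stands a barrier of 5.5 kcal/mol in electronic energy above the complex of the two partners at ωB97M-V/def2-TZVP//B3LYP-D3(BJ)/def2-SVP in the gas phase. The blind forecast of 9.5 kcal/mol for the barrier in electronic energy above the separated molecules at ωB97M-V/def2-TZVP//B3LYP-D3(BJ)/def2-SVP in the gas phase lies 12.0 kcal/mol over the calculated value. Where does the step end? The computed answer is a -36.4 kcal/mol reaction energy in electronic energy between the separate, relaxed molecules of the two sides at ωB97M-V/def2-TZVP//B3LYP-D3(BJ)/def2-SVP in the gas phase.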